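Start with what is drawn: `c1c[c:2]([N:5]=[N+:9]=[N-:1])[n:6]cc1C1CCC1>>c1c[c:2]2[n:5][n:9][n:1][n:6]2cc1C1CCC1`. The azide chain N5, N9, N1 hangs on C2. Ring nitrogen N6 stands next to C2, so the chain end and N6 are close neighbours in the drawing. The cyclobutyl group sits on the ring carbon para to C2, away from both. N6-N1 is the one bond marked as forming. The product carries a five-membered ring fused to the six-membered one.

The step drawn here, read from left to right, is an azide-tetrazole ring closure.

What can be asked of the structures alone, with no energy at hand? The forecaster reasoned that the azide chain must bend considerably and that N1 must approach N6 from a nonbonded distance. It thought that giving up the lone pair on N6 would cost stabilisation in the six-membered ring. It expected the growing new ring to repay part of that cost. The forecaster judged that the cyclobutyl group would ease the attack only slightly. For the end of the step, the forecaster reasoned that a new sigma bond and a second ring would be set against the lost stabilisation of the azide. It expected the polarised bicycle to be disfavoured without solvent. The forecaster concluded that the tetrazole should still lie somewhat below the azide.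

Those are arguments, and a sceptic wants the height of the climb. First the terms of the count: energies are given in electronic energy at ωB97M-V/def2-TZVP//B3LYP-D3(BJ)/def2-SVP in the gas phase, unless something else is named, and a barrier is counted from the reactant at its lowest located minimum. For this closure the calculation arrives at a barrier in electronic energy above the reactant at its lowest located minimum at ωB97M-V/def2-TZVP//B3LYP-D3(BJ)/def2-SVP in the gas phase that comes to 19.9 kcal/mol. The blind forecast of 22.0 kcal/mol for the barrier in electronic energy above the reactant at its lowest located minimum at ωB97M-V/def2-TZVP//B3LYP-D3(BJ)/def2-SVP in the gas phase lies 2.1 kcal/mol over the calculated value.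

A careful reader asks next where the count begins. The path has a starting minimum of its own, and from there the calculation has a barrier in electronic energy above the minimum at the reactant end of the path at ωB97M-V/def2-TZVP//B3LYP-D3(BJ)/def2-SVP in the gas phase that comes to 19.9 kcal/mol.

How much hangs on the method? With the saddle point and the minima on both sides kept as optimised at B3LYP-D3(BJ)/def2-SVP, the barrier in electronic energy above the reactant at its lowest located minimum in the gas phase comes to 20.3 kcal/mol at B3LYP-D3(BJ)/def2-SVP, 20.2 kcal/mol at B3LYP-D3(BJ)/def2-TZVP, 23.3 kcal/mol at M06-2X/def2-TZVP and 19.9 kcal/mol at ωB97M-V/def2-TZVP. Take the larger basis first: in electronic energy in the gas phase, the change from B3LYP-D3(BJ)/def2-SVP to B3LYP-D3(BJ)/def2-TZVP//B3LYP-D3(BJ)/def2-SVP moves the barrier, counted from the reactant at its lowest located minimum, by 0.1 kcal/mol, which counts as about the same. Then take the other functional: in electronic energy in the gas phase, the change from B3LYP-D3(BJ)/def2-SVP to M06-2X/def2-TZVP//B3LYP-D3(BJ)/def2-SVP raises the barrier, counted from the reactant at its lowest located minimum, by 3.0 kcal/mol.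

Where does the step lead? The calculation opens with a 0.8 kcal/mol reaction energy in electronic energy between the minima at the two ends of the path at B3LYP-D3(BJ)/def2-SVP in the gas phase. The path also has a -5.2 kcal/mol reaction energy in electronic energy between the minima at the two ends of the path at ωB97M-V/def2-TZVP//B3LYP-D3(BJ)/def2-SVP in the gas phase. The two sides show a -5.2 kcal/mol reaction energy in electronic energy between the separate, relaxed molecules of the two sides at ωB97M-V/def2-TZVP//B3LYP-D3(BJ)/def2-SVP in the gas phase. The blind forecast of -3.0 kcal/mol for the reaction energy in electronic energy between the separate, relaxed molecules of the two sides at ωB97M-V/def2-TZVP//B3LYP-D3(BJ)/def2-SVP in the gas phase lies 2.2 kcal/mol over the calculated value.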